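`C[CH:12]1[NH:5][O:7][CH2:8][CH:3]1C>>C/[CH:12]=[NH+:5]\[O-:7].C[CH:3]=[CH2:8]` is the first reaction and `[H]/N=[CH:4]\[C:9](C)(O)[C:1](N)=[C:13]=C>>[H]/N=[CH:4]\[C:13](=C)/[C:1](N)=[C:9](\C)O` is the second reaction. If the barrier of each is followed from electronic energy to free energy, do the two barriers keep their order and their distance from each other along the way?

Before any energy is asked for, what do the drawings hold? Begin with the first reaction. Its reactant `C[CH:12]1[NH:5][O:7][CH2:8][CH:3]1C` is a saturated ring of five atoms: C12, N5, O7, C8 and C3, joined in that sequence and closed from C3 back to C12. C12 and C3 each bear a methyl group, N5 bears a hydrogen, C8 is a methylene group, and O7 stands between N5 and C8. Which bonds must go for the ring to come apart into two fragments? C12-C3 breaks and C8-O7 breaks. Two bonds break and none forms. C12-N5 rises to a double bond, and C3-C8 rises to a double bond. The nitrogen-oxygen bond is drawn single on both sides. What is there at the end? One product, `C/[CH:12]=[NH+:5]\[O-:7]`, keeps C12, N5 and O7 in a chain, with a formal positive charge on N5 and a formal negative charge on O7; the ring had no formal charges. The other product, `C[CH:3]=[CH2:8]`, is propene, with C3 still bearing its methyl group and C8 now a terminal methylene end. At the transition state the reacting atoms form a ring of five atoms.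

Now the second reaction. Its reactant `[H]/N=[CH:4]\[C:9](C)(O)[C:1](N)=[C:13]=C` is an open chain. C9 is a saturated carbon with four different neighbours: a methyl group, a hydroxyl group, the imine carbon C4 and C1. C4 bears a hydrogen and is doubly bonded to a nitrogen that carries a hydrogen of its own. C1 bears an amino group and opens an allene: C1 is doubly bonded to C13, and C13 is doubly bonded to a terminal methylene group. What moves? The imine group changes its place of attachment. C9-C4 breaks and C13-C4 forms. C1-C9 rises to a double bond and C1-C13 drops to a single bond. In the product `[H]/N=[CH:4]\[C:13](=C)/[C:1](N)=[C:9](\C)O` the allene is gone: C13 keeps its double bond to the methylene group and now holds C4, while C9, still with its methyl and hydroxyl groups, has become an alkene carbon. At the transition state the reacting atoms C4, C9, C1 and C13 form a ring of four atoms.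

Where do the drawings run parallel, and where do they part? In each, a carbon-carbon single bond is given up and a neighbouring single bond becomes double. Each molecule holds carbon, nitrogen, oxygen and hydrogen only, and each ends with a carbon-nitrogen double bond, new in the first reaction and carried along unchanged in the second reaction. The differences are many. The first reaction opens a ring and also gives up a carbon-oxygen bond; the second reaction starts from a chain, ends in a chain and leaves its carbon-oxygen bond alone. The first reaction joins no atoms that were unbonded; the second reaction joins two. Formal charges appear in the first reaction alone. The rings of reacting atoms at the two saddle points differ in size.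

On the count of molecules and on hydrogen, the first reaction turns one molecule into two, the second reaction one into one; in neither is a hydrogen among the atoms whose bonds form or break.

From where is a barrier counted, and how was it obtained? Each barrier is counted from the minimum at the reactant end of the path; all stand at ωB97M-V/def2-TZVP on geometries from B3LYP-D3(BJ)/def2-SVP in the gas phase. And the terms that lead beyond the electronic energy, where do they come from? Zero-point and thermal terms come from the frequencies at B3LYP-D3(BJ)/def2-SVP, at 298.15 K. Now the barriers can be asked for, each in five kinds of energy. The barrier of the first reaction, kind by kind, in kcal/mol: 51.7 (electronic energy), 48.7 (with zero-point energy), 49.1 (enthalpy), 48.5 (free energy, harmonic, 1 atm), 48.4 (free energy, low modes after Grimme, 1 M). The barrier of the second reaction, kind by kind, in kcal/mol: 51.7 (electronic energy), 49.5 (with zero-point energy), 48.9 (enthalpy), 50.5 (free energy, harmonic, 1 atm), 50.1 (free energy, low modes after Grimme, 1 M).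

What does zero-point energy do to each barrier? In the calculation, zero-point energy shifts the first reaction's barrier by -3.0 kcal/mol and the second reaction's by -2.2 kcal/mol; 0.8 kcal/mol lies between the two steps, and the lower one is the first reaction's. And the step that comes with temperature? From enthalpy to free energy (harmonic, 1 atm) the second reaction's barrier shifts by +1.6 kcal/mol and the first reaction's by -0.6 kcal/mol; 2.2 kcal/mol lies between the two steps, and the higher one is the second reaction's. The final kind of free energy stands at another standard state; what does that move do? A move of the standard state from 1 atm to 1 M changes neither free-energy barrier: one species goes in and one saddle point comes out in each reaction.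

Where do the two zero-point steps stand among other computed reactions of their sort? Against a large set, -3.0 kcal/mol is the first reaction's zero-point step; the 1,588 computed reactions in which one molecule ends as more have a median of -4.2 kcal/mol, with the first tenth at -6.1 kcal/mol and the last at -2.3 kcal/mol: it lies between the two tenths. Likewise, the second reaction's zero-point step, -2.2 kcal/mol, lies between the first and the last tenth of the 5,363 computed reactions in which one molecule stays one: median -2.2 kcal/mol, first and last tenth -3.9 kcal/mol and -0.9 kcal/mol.

Now the opening question can be taken up: in electronic energy the two barriers lie within 1.0 kcal/mol of each other; in free energy (low modes after Grimme, 1 M) the second reaction's is the higher by 1.7 kcal/mol. How often does the zero-point step go this way in such pairs? For this pair, the zero-point step is the lower for the reaction whose molecule ends as more, as in 66 of 100 pairs of this kind.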